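`CCC/[C:8](C)=[S+:9]/[O-:7].CCOC(=O)[C:4]#[CH:3]`

Start with the ring of five reacting atoms at the saddle point, C8, S9, O7, C4 and C3, and with the step that builds on them: `CCC/[C:8](C)=[S+:9]/[O-:7].CCOC(=O)[C:4]#[CH:3]>>CCC[C@:8]1(C)[S:9][O:7][C:4](C(=O)OCC)=[CH:3]1`. The step drawn here, read from left to right, is a 1,3-dipolar cycloaddition of a sulfine (a thiocarbonyl oxide) to an alkyne.

What can you read off the drawing? C8 carries a methyl group and a propyl group and is double-bonded to S9, and S9 holds O7. On the alkyne, C4 carries the ester group and C3 is the end with the hydrogen. Two bonds form, C8-C3 and O7-C4. C8-S9 drops to a single bond, and C3-C4, a triple bond in the alkyne, drops to a double bond.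

The saddle point and the minima on both sides were optimised at B3LYP-D3(BJ)/def2-SVP in gas phase. Every other level in this case is a single point on those structures. So what do you ask? How high is the barrier at the level of the optimisation? What does each other level give for this saddle point, and how large is each shift?

For what comes now, energies are given in electronic energy at B3LYP-D3(BJ)/def2-SVP in the gas phase, unless something else is named, and a barrier is counted from the separated molecules. The calculation finds an 11.2 kcal/mol barrier in electronic energy above the separated molecules at B3LYP-D3(BJ)/def2-SVP in the gas phase. The step as a whole has a reaction energy in electronic energy between the separate, relaxed molecules of the two sides at B3LYP-D3(BJ)/def2-SVP in the gas phase that comes to -63.1 kcal/mol.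

Keep the basis set and drop the dispersion term: what then? This saddle point comes out with a 19.4 kcal/mol barrier in electronic energy above the separated molecules at B3LYP/def2-SVP//B3LYP-D3(BJ)/def2-SVP in the gas phase. Beside it stands a reaction energy in electronic energy between the separate, relaxed molecules of the two sides at B3LYP/def2-SVP//B3LYP-D3(BJ)/def2-SVP in the gas phase that comes to -56.4 kcal/mol. At B3LYP-D3(BJ)/def2-SVP, in electronic energy, the D3(BJ) dispersion term lowers the barrier, counted from the separated molecules, by 8.2 kcal/mol.

Now keep the dispersion term and change the basis set. You get a 10.8 kcal/mol barrier in electronic energy above the separated molecules at B3LYP-D3(BJ)/6-31G(d)//B3LYP-D3(BJ)/def2-SVP in the gas phase. The whole step has a reaction energy in electronic energy between the separate, relaxed molecules of the two sides at B3LYP-D3(BJ)/6-31G(d)//B3LYP-D3(BJ)/def2-SVP in the gas phase that comes to -61.9 kcal/mol. Set against B3LYP-D3(BJ)/def2-SVP, B3LYP-D3(BJ)/6-31G(d)//B3LYP-D3(BJ)/def2-SVP moves the barrier, counted from the separated molecules, by 0.4 kcal/mol, which counts as about the same, both in electronic energy in the gas phase.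

Next come two single points with another functional, each with its own basis set. What does the first one give? You read a 19.9 kcal/mol barrier in electronic energy above the separated molecules at ωB97X-D/6-311+G(d,p)//B3LYP-D3(BJ)/def2-SVP in the gas phase. With it goes a reaction energy in electronic energy between the separate, relaxed molecules of the two sides at ωB97X-D/6-311+G(d,p)//B3LYP-D3(BJ)/def2-SVP in the gas phase that comes to -58.7 kcal/mol. Set against B3LYP-D3(BJ)/def2-SVP, ωB97X-D/6-311+G(d,p)//B3LYP-D3(BJ)/def2-SVP raises the barrier, counted from the separated molecules, by 8.7 kcal/mol, both in electronic energy in the gas phase.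

And the second one? Here the calculation has a 24.6 kcal/mol barrier in electronic energy above the separated molecules at ωB97X-D/def2-TZVP//B3LYP-D3(BJ)/def2-SVP in the gas phase. The step as a whole shows a reaction energy in electronic energy between the separate, relaxed molecules of the two sides at ωB97X-D/def2-TZVP//B3LYP-D3(BJ)/def2-SVP in the gas phase that comes to -49.2 kcal/mol. Set against B3LYP-D3(BJ)/def2-SVP, ωB97X-D/def2-TZVP//B3LYP-D3(BJ)/def2-SVP raises the barrier, counted from the separated molecules, by 13.4 kcal/mol, both in electronic energy in the gas phase.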